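The case is a hydrogen shift across a conjugated chain, `FC(F)(F)[CH2:2]/[CH:1]=[CH:4]\[CH:6]=[CH2:5]>>FC(F)(F)/[CH:2]=[CH:1]\[CH:4]=[CH:6]/[CH3:5]`. Read from the drawn reactant `FC(F)(F)[CH2:2]/[CH:1]=[CH:4]\[CH:6]=[CH2:5]`, the trifluoromethyl group sits directly on C2, the saturated carbon that also carries the migrating hydrogen H2. C2 is joined to C1, and the chain runs on through C4 and C6 to C5, an unsubstituted methylene end. The C1-C4 double bond is drawn cis, so both chain ends lie on the same side of it. In the product `FC(F)(F)/[CH:2]=[CH:1]\[CH:4]=[CH:6]/[CH3:5]` the trifluoromethyl group stands on a carbon of a double bond, and C5 has become a methyl group.

Six bonds change between the two drawings. H2-C2 breaks and H2-C5 forms. C2-C1 rises to a double bond and C4-C6 rises to a double bond, while C1-C4 drops to a single bond and C6-C5 drops to a single bond. The hydrogen leaves a carbon that bears three fluorines one bond away and arrives at a carbon that bears only hydrogens; the two termini are therefore unlike, and the drawings alone do not tell how that shows along the path.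

Three questions are open. Where on the path does the transition state lie? How do the breaking and the forming bond to H2 stand relative to one another there? How high is the barrier?

Two conventions are needed for what comes next. On the bonding side, the charges are IAO charges and the bond orders are of Wiberg's kind, in the IAO basis. On the energy side, unless something else is named, an energy here is an electronic energy at B3LYP-D3(BJ)/def2-SVP in the gas phase, and a barrier is counted from the minimum at the reactant end of the path.

The path is followed from the reactant end, and the thing to look at is H2 between its two carbons. The calculation gives a point on the way up: at 25% of the stretch of the path in which the bonds change the electronic energy at B3LYP-D3(BJ)/def2-SVP in the gas phase is 23.9 kcal/mol above the minimum at the reactant end of the path, with H2-C5 at 1.79 Å (bond order 0.12), H2-C2 at 1.13 Å (0.80).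

The next matter is the position of the saddle point within the stretch. According to the calculation, the transition state comes at 49% of the stretch of the path in which the bonds change. In terms of bond changes, judged by how far the bond changes have come, the transition state is central. As for the two bonds to H2, at the transition state, H2-C2 and H2-C5 are about equally far along. Each bond also has its own midpoint: H2-C2 reaches half of its change at 47% of the stretch of the path in which the bonds change, and H2-C5 reaches half of its change at 49% of that stretch. On the overall form of the profile, the path has a single stage.

The height of the saddle point is then the remaining question. The calculation gives a barrier of 35.8 kcal/mol in electronic energy above the minimum at the reactant end of the path at B3LYP-D3(BJ)/def2-SVP in the gas phase. On the same geometries, a second treatment of the energy gives a barrier of 40.2 kcal/mol in electronic energy above the minimum at the reactant end of the path at ωB97M-V/def2-TZVP//B3LYP-D3(BJ)/def2-SVP in the gas phase.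

Beyond the saddle point, attention goes to the product side, where H2 belongs to the new methyl group at C5 and the distance back to C2 is the quantity to read. Close to the end of the stretch, the calculation places the molecule as follows: at 95% of the stretch of the path in which the bonds change the electronic energy at B3LYP-D3(BJ)/def2-SVP in the gas phase is 19.3 kcal/mol above the minimum at the reactant end of the path, with H2-C5 at 1.11 Å (bond order 0.90), H2-C2 at 2.05 Å (0.05).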